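The first thought of a forecaster who sees only the structures would go to the drawing itself and to the kind of step it shows. That drawing is `C=C[N:4]=[N+:6]=[N-:7].CC(=O)N(C)C[C:2]#[CH:3]>>C=C[n:4]1[n:6][n:7][cH:3][c:2]1CN(C)C(C)=O`. The step drawn here, read from left to right, is a 1,3-dipolar cycloaddition of an azide to an alkyne. Partner A is `C=C[N:4]=[N+:6]=[N-:7]`, which bears N4, N6 and N7, and partner B is `[CH:3]#[C:2]CN(C)C(C)=O`, which bears C2 and C3.

The structures can be read directly. N4 carries the vinyl group and is bonded to N6, and N6 is bonded to the terminal nitrogen N7. C2 is the internal alkyne carbon and carries the methylene group that leads to the amide nitrogen, while C3 is the terminal alkyne carbon and carries a hydrogen. N4-C2 forms and N7-C3 forms, so the vinyl group and that methylene group end up on neighbouring ring atoms. The drawn product has a five-membered ring of three nitrogens and two carbons, and the amide group stands outside it.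

The forecaster judged that neither partner was strongly polarized. It reasoned that frontier orbitals would control the step. It expected the neighbouring placement of the two substituents to push the barrier upward. The forecaster mistook N7 for the more nucleophilic end of the azide, which is in fact the substituted nitrogen N4, and reasoned that C3 was the more accessible carbon. N7-C3 should therefore be the shorter forming bond at the transition state. N4-C2 should be the longer one, since a substituted nitrogen would meet a substituted carbon there. The forecaster thought that this pairing would retard the approach at that end. The forecaster pictured both bonds as still long and the alkyne as only starting to bend, with the azide bending toward its ring geometry. The forecaster concluded that the transition state would be central between reactants and product.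

The calculation can now be read in turn, beginning with the geometry, moving to the bonds and the charges, and reaching the energies at the end. The path runs in one stage. The optimised saddle point has N4-C2 at 2.23 Å at the transition state. The forecast of 2.30 Å for N4-C2 was 0.07 Å too long, which counts as a hit. The other forming bond stands at N7-C3 at 2.12 Å. The forecast of 2.17 Å for N7-C3 was 0.05 Å too long, which counts as a hit. The product end offers a yardstick, with N4-C2 at 1.37 Å at the product end of the path and N7-C3 at 1.36 Å.

Charges are IAO charges and bond orders are Wiberg bond orders in the IAO basis, at B3LYP-D3(BJ)/def2-SVP. The saddle point carries N4-C2 with a bond order of 0.25 at the transition state and N7-C3 with a bond order of 0.33. Within the two partners, the same structure has N6-N7 with a bond order of 2.10 and C2-C3 with a bond order of 2.53. N4-C2 has made 21% of its change in bond order, and N7-C3 has made 24% of its change in bond order. On average the two forming bonds stand at 22% of their change in bond order. The forming pair carries a synchronicity of 0.92 at the transition state. On where the saddle point stands along the path, the blind forecast that the transition state would be central does not hold: the transition state is early. Between the two molecules, partner A has taken up 0.05 e of charge at the transition state, and partner B has given up 0.05 e of charge at the transition state.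

The energies come next. The level is ωB97M-V/def2-TZVP//B3LYP-D3(BJ)/def2-SVP in the gas phase, the energies are given in electronic energy and a barrier is counted from the separated molecules, unless something else is named. Reaching the saddle-point geometry takes 18.4 kcal/mol of electronic energy to distort partner A into its transition-state shape at B3LYP-D3(BJ)/def2-SVP in the gas phase. The alkyne side takes 8.4 kcal/mol of electronic energy to distort partner B into its transition-state shape at B3LYP-D3(BJ)/def2-SVP in the gas phase. Against these costs stands an electronic interaction energy of -16.8 kcal/mol between the two distorted partners at the transition state at B3LYP-D3(BJ)/def2-SVP in the gas phase. The step as a whole ends with a reaction energy of -75.3 kcal/mol in electronic energy between the separate, relaxed molecules of the two sides at ωB97M-V/def2-TZVP//B3LYP-D3(BJ)/def2-SVP in the gas phase.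

What remains is the height of the climb. On the geometries optimised at B3LYP-D3(BJ)/def2-SVP, the saddle point's and those of the minima on both sides, the barrier in electronic energy above the separated molecules in the gas phase comes to 10.1 kcal/mol at B3LYP-D3(BJ)/def2-SVP, 8.8 kcal/mol at B3LYP-D3(BJ)/6-31G(d), 14.7 kcal/mol at ωB97X-D/def2-SVP, 19.2 kcal/mol at ωB97X-D/def2-TZVP and 17.3 kcal/mol at ωB97M-V/def2-TZVP. The blind forecast of 26.0 kcal/mol for the barrier in electronic energy above the separated molecules at ωB97M-V/def2-TZVP//B3LYP-D3(BJ)/def2-SVP in the gas phase was 8.7 kcal/mol too high.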